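`C=[C:8]([C:5](N)=O)[NH:3][CH:2](O)[OH:1]>>O[CH:2]=[O:1].N[CH:5]=O.C=[C:8]=[NH:3]`

Among the atoms of the amide group, the vinyl carbon and the dihydroxymethyl group, whose charge changes furthest toward negative on the way to the transition state?

As drawn, `C=[C:8]([C:5](N)=O)[NH:3][CH:2](O)[OH:1]` is an acrylamide whose substituted vinyl carbon bears an amino nitrogen, and that nitrogen bears a dihydroxymethyl group. It falls apart into `O[CH:2]=[O:1]`, `N[CH:5]=O` and `C=[C:8]=[NH:3]`. C5-H1 forms, while O1-H1, C2-N3 and C5-C8 break. In the calculation, where the path ends, the product molecules lie side by side in one complex.

In e, and in the order reactant end of the path, transition state, product end, the named atoms bear these IAO charges, at B3LYP-D3(BJ)/def2-SVP: H1 0.34, 0.22, 0.13; O1 -0.57, -0.56, -0.48; C2 0.38, 0.40, 0.42; N3 -0.39, -0.33, -0.37; C8 0.05, 0.18, 0.23; C5 0.41, 0.25, 0.31.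

C5 is the carbonyl carbon of the primary amide, joined in the drawing to the vinyl carbon and, in the product, to the hydrogen that came from a hydroxyl group; among the named atoms C5 has become more negative by 0.16 e on the way to the transition state, more than any other.

C8 is the vinyl carbon next to it, the one that holds both the amide group and the amino nitrogen, and the largest shift toward positive charge among the named atoms on the way to the transition state is C8's: 0.13 e.

Bond by bond, the Wiberg order (IAO basis, at B3LYP-D3(BJ)/def2-SVP) at the reactant end of the path, the transition state, the product end: C5-H1 0.00, 0.49, 0.88; O1-H1 0.79, 0.35, 0.01; C2-N3 0.95, 0.62, 0.00; C5-C8 0.97, 0.24, 0.00; C2-O1 0.98, 1.25, 1.77; N3-C8 1.09, 1.55, 2.18.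

C5-C8 joins the amide carbon to the vinyl carbon, and C2-N3 joins the dihydroxymethyl carbon to the nitrogen; of the bonds that form or break, C5-C8, which breaks, has come furthest at the transition state, 75% of its change in bond order, and C2-N3, which breaks, least, 35%.

A synchronicity of 1 would mean that the bonds that form or break (C5-H1, O1-H1, C2-N3 and C5-C8) have all gone through the same share of their change in bond order at the transition state; it is 0.87, and the bonds that only change their order are not counted in it.

Added up over the changing bonds that end at one atom, the Wiberg orders at the reactant end of the path, at the transition state and at the product end come to: C5 (C5-H1 and C5-C8): 0.97, 0.73, 0.88, lowest at the transition state; C8 (C5-C8 and N3-C8): 2.06, 1.79, 2.18, lowest at the transition state.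

With the six reacting atoms closed into a ring at the transition state, the fragmentation of the amide, the nitrogen and the dihydroxymethyl group has a barrier of 84.0 kcal/mol in electronic energy above the minimum at the reactant end of the path at ωB97M-V/def2-TZVP//B3LYP-D3(BJ)/def2-SVP in the gas phase.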